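`c1ccc([N-:4][N+:3]#[CH:2])cc1.COC[N:8]=[CH2:1]`

C2-N8 and N4-C1 have to be made, and the drawing shows where: `c1ccc([N-:4][N+:3]#[CH:2])cc1.COC[N:8]=[CH2:1]>>COC[N:8]1[CH:2]=[N:3][N:4](c2ccccc2)[CH2:1]1`. Those are the two bonds that form. No bond breaks as drawn. I read the left side next. In `c1ccc([N-:4][N+:3]#[CH:2])cc1` the chain runs C2, N3, N4. C2 carries one hydrogen. N3 has the formal plus charge. N4 has the formal minus charge and carries the phenyl ring. C2-N3 is drawn triple. In `COC[N:8]=[CH2:1]`, C1 is a methylene end, doubly bonded to N8, and N8 carries the methoxymethyl group. Now the right side. C2-N3 is drawn double there, and N8-C1 drops to a single bond. N3-N4 is drawn single on both sides.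

I close the ring in my head. C2 goes to N8. N4 goes to C1. The product `COC[N:8]1[CH:2]=[N:3][N:4](c2ccccc2)[CH2:1]1` holds a five-membered ring. The ring runs N8, C2, N3, N4, C1. The phenyl ring stays on N4 and the methoxymethyl group stays on N8.

The step drawn here, read from left to right, is a 1,3-dipolar cycloaddition of a nitrile imine to an imine.

Two things are open: the order of the two new bonds and the place of the transition state. I fix my terms now. Unless something else is named, an energy here is an electronic energy at B3LYP-D3(BJ)/def2-SVP in the gas phase and a barrier is counted from the complex of the two partners. By bond order is meant the Wiberg bond order in the IAO basis.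

Do C2-N8 and N4-C1 change together, or one after the other? Along the path C2-N8 changes before N4-C1. For C2-N8 I want a place on the path. C2-N8 has made half of its change by 32% of the stretch of the path in which the bonds change. Now N4-C1. N4-C1 has made half of its change by 68% of that stretch. The path runs in two stages through a single transition state, with no minimum between them.

Where does the transition state lie? The transition state comes at 20% of the stretch of the path in which the bonds change. How far have the forming bonds changed there? At the transition state the two forming bonds stand, on average, at 19% of their change in bond order; under 40% counts as early and over 60% as late, so it is early; the per cent of the stretch measures something else, the place on the way. How high is it? The calculation has a barrier that comes to 10.4 kcal/mol in electronic energy above the complex of the two partners at B3LYP-D3(BJ)/def2-SVP in the gas phase. Beside it stands a barrier that comes to 11.2 kcal/mol in electronic energy above the complex of the two partners at ωB97M-V/def2-TZVP//B3LYP-D3(BJ)/def2-SVP in the gas phase.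

How long are C2-N8 and N4-C1 at the next point I check? 24% into the stretch of the path in which the bonds change, the electronic energy at B3LYP-D3(BJ)/def2-SVP in the gas phase stands at 10.0 kcal/mol above the complex of the two partners; C2-N8 is 2.03 Å long (bond order 0.36), N4-C1 is 2.54 Å long (0.18). I stay with N4 and C1. 99% into that stretch the energy stands at -38.6 kcal/mol; C2-N8 is 1.42 Å long (bond order 1.05), N4-C1 is 1.54 Å long (0.94). The point at 99% of that stretch is not the path's end: its energy stands 14.1 kcal/mol above the minimum at the product end of the path. For the whole step the calculation finds a -52.7 kcal/mol reaction energy in electronic energy between the minima at the two ends of the path at B3LYP-D3(BJ)/def2-SVP in the gas phase.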